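`CCN1CCC[C@H]1Cn1sc2cc[c:1]([I:3])cc2c1=O.[Cu:2]<-1(<-[n]2c(cccc2)-c2cccc[n]21)[N:4]1C(=O)CCC1`

A: The organic partner is an aryl iodide, with I3 bonded to C1 of a benzene ring. That ring is fused to a five-membered ring of sulfur, nitrogen and a carbonyl carbon, and the ring nitrogen carries a methylene group linked to a pyrrolidine with an ethyl group on its nitrogen. The step reads: `CCN1CCC[C@H]1Cn1sc2cc[c:1]([I:3])cc2c1=O.[Cu:2]<-1(<-[n]2c(cccc2)-c2cccc[n]21)[N:4]1C(=O)CCC1>>[Cu:2]<-1([c:1]2cc3c(sn(c3=O)C[C@@H]3CCCN3CC)cc2)([N:4]2C(CCC2)=O)([I:3])<-[n]2ccccc2-c2cccc[n]21`

B: Where does that partner sit at the start?

A: The aryl halide is not yet bound to Cu2 at the start, and its approach is part of the climb.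

B: What sits on the copper?

A: At the start Cu2 bears bipyridine and a deprotonated pyrrolidinone. N4 is the ring nitrogen of that five-membered lactam, bonded to Cu2 and to the carbonyl carbon.

B: What holds the partners together?

A: The two drawn molecules lie together as one complex at the start.

B: What happens to the iodide?

A: What happens here is the cleavage of an aryl-halogen bond at a neutral copper complex, an oxidative addition.

B: Which atoms take part?

A: As the drawing has it, Cu2-C1 and Cu2-I3 form while C1-I3 breaks. In the end form Cu2 holds C1, I3, N4 and both bipyridine nitrogens, while the stereocentre on the pyrrolidine ring stays as drawn.

B: And the method?

A: Behind both energies and geometries stands OrbMol v2, which is a neural network potential.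

B: Which spin state?

A: All three points were computed with paired spins, as a singlet.

B: The forecaster had the structures, the type of step, the method and a remark on the start, but no number. The forecaster took the metal for a three-coordinate, electron-rich centre, with the neutral chelate and the strong anionic nitrogen donor pushing up its filled levels, and judged it a fair nucleophile toward the weak carbon-iodine bond. It reckoned that copper resists the trivalent state, and it kept the step clearly uphill. It read the fused lactam as a mild withdrawing group that helped C1 a little without strong activation. The distant pyrrolidine arm seemed to matter only through weak contacts that stabilised the first minimum and added a touch to the barrier. It reasoned that a polar saddle point earned poor reward in the gas phase, and that the amidate had to bend away from its near-linear line with the chelate at a further cost. It pictured a concerted three-centre passage, fairly late, with the carbon-iodine bond well stretched and the new copper-carbon bond already near its final length. It judged that the five-coordinate product gained its new bonds yet stayed strained and weakly stabilised, which left only a modest way back.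

A: What did the calculation find for the breaking bond?

B: C1-I3 measures 2.44 Å at the saddle point, against 2.09 Å in the first minimum and 3.03 Å in the second minimum. For C1-I3 in the transition state the forecast came to 2.36 Å, 0.08 Å too short.

A: And the new bond to carbon?

B: At the transition state Cu2-C1 is 2.03 Å, in the second minimum 1.90 Å. For Cu2-C1 in the transition state the forecast stood at 2.00 Å, 0.03 Å too short.

A: And the iodine on the metal?

B: Cu2-I3 passes from 2.53 Å at the saddle point to 2.49 Å in the second minimum. At the saddle point the angle C1-Cu2-I3 is 63°, in the second minimum 86°.

A: How does the lactam nitrogen sit against C1?

B: The angle N4-Cu2-C1 is 93° at the transition state and 84° in the second minimum.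

A: OrbMol v2 was fitted to ωB97M-V/def2-TZVPD, and a small network taught at this level on like steps corrected its electronic energies.

B: What of the bond to the lactam nitrogen?

A: At the transition state Cu2-N4 is 1.98 Å, in the second minimum 1.89 Å.

B: Values are gas-phase electronic energy, counted from the starting form.

A: The path passes a saddle point 26.4 kcal/mol above the start.

B: Only one starting conformer and arrangement of the partners was followed.

A: For the barrier the forecast stood at 25.0 kcal/mol, 1.4 kcal/mol too low.

B: Where does the path end?

A: The second minimum sits 21.5 kcal/mol above the first. For end minus start the forecast stood at 9.0 kcal/mol, 12.5 kcal/mol too low.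

B: That leaves 4.9 kcal/mol for the reverse step.

A: The remaining steps of the cycle were not computed. Copper holds one nitrogen of the chelating ligand only loosely at the end of this step.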